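Bonds to break in `CC(=O)N(C)[C@H]1C[C@H:3]2[N:7]=[N:8][C@:4]1(C)[N:6]=[N:2]2>>CC(=O)N(C)[C@H]1C[CH:3]=[N:7][N:8]=[C:4]1C.[N:2]#[N:6]`: C4-N6 and N2-C3; the bonds to make are multiple bonds between atoms already joined. The step drawn here, read from left to right, is a retro-Diels-Alder loss of dinitrogen from the bicyclic adduct of an azine and an alkene. The reactant `CC(=O)N(C)[C@H]1C[C@H:3]2[N:7]=[N:8][C@:4]1(C)[N:6]=[N:2]2` is a bicycle with C3 and C4 as bridgeheads. Three bridges of two atoms each run between them: N7 and N8, doubly bonded to each other; N2 and N6, also doubly bonded to each other; and a saturated carbon pair, with a methylene on C3 and a methine on C4. That methine carries an amide nitrogen bearing a methyl and an acetyl group. C3 bears one hydrogen and C4 a methyl group. N2 is bonded to C3 and N6 to C4, and this bridge is the part that leaves. N6-N2 rises to a triple bond in `N#N`. C3-N7 rises to a double bond, and so does C4-N8. N7-N8 drops to a single bond. What remains, `CC(=O)N(C)[C@H]1C[CH:3]=[N:7][N:8]=[C:4]1C`, is a single six-membered ring, with C3 now a doubly bonded ring carbon bearing its hydrogen and C4 one bearing its methyl group. Both barriers are electronic energies in the gas phase, counted from the reactant at its lowest located minimum, on geometries from B3LYP-D3(BJ)/def2-SVP. At M06-2X/def2-TZVP this step's barrier is 11.5 kcal/mol, at ωB97M-V/def2-TZVP 12.5 kcal/mol: a move by +1.0 kcal/mol. Of its class 376 steps are computed alike: for them that move has a median of +1.3 kcal/mol, and eight of ten lie between +1.2 kcal/mol and +1.5 kcal/mol: this step lies under the lower end of that span. A next step of this class computed alike: its barrier at M06-2X/def2-TZVP plus the class's median, give or take 0.2 kcal/mol, is what to expect at ωB97M-V/def2-TZVP: it held in eight of ten or more of these steps. This step's own barriers, 11.5 kcal/mol at M06-2X/def2-TZVP and 12.5 kcal/mol at ωB97M-V/def2-TZVP, differ by 1.0 kcal/mol; the sum with the median, 12.8 kcal/mol, is 0.3 kcal/mol off, outside the allowance. This step does not belong to the 376 steps counted.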